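`[H]/[N:8]=[NH+:7]/[C:3](O)=[C:1](/C)[N-:6]O`

A: Start with the bonds. One new bond has to be made, N6-N8. Nothing has to be broken outright. The reactant is `[H]/[N:8]=[NH+:7]/[C:3](O)=[C:1](/C)[N-:6]O`, an open chain, and the product is `C[C:1]1=[C:3](O)[NH:7][NH:8][N:6]1O`.

B: Walk me along the chain, so that I see which ends meet.

A: N6 carries a hydroxyl group and a formal negative charge, and it is bonded to C1, which bears the methyl group. C1 is double-bonded to C3, which bears the other hydroxyl group. C3 is bonded to N7, which has a formal positive charge and a hydrogen. N7 is double-bonded to N8, the terminal nitrogen with its own hydrogen.

B: So N6 and N8 are the two ends of a chain of five atoms, and joining them closes a ring.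

A: Yes. At the saddle point the reacting atoms form a ring of five atoms: N6, C1, C3, N7 and N8. As N6-N8 forms, the drawn double bond N8-N7 drops to a single bond. Both formal charges are gone in the product.

B: Then the questions. How high is the climb to that saddle point? And how does the number move when the level is changed?

A: A convention comes ahead of any energy: unless something else is named, an energy here is an electronic energy at B3LYP-D3(BJ)/def2-SVP in the gas phase, and a barrier is counted from the minimum at the reactant end of the path. The saddle point and the minima on both sides were optimised there, and every other level is a single point on those geometries. The calculation gives a barrier of 23.9 kcal/mol in electronic energy above the minimum at the reactant end of the path at B3LYP-D3(BJ)/def2-SVP in the gas phase.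

B: What comes out when the dispersion term is left off?

A: For that the calculation gives a barrier of 24.5 kcal/mol in electronic energy above the minimum at the reactant end of the path at B3LYP/def2-SVP//B3LYP-D3(BJ)/def2-SVP in the gas phase.

B: And the two levels with the other basis set?

A: The ring closure has a barrier of 25.8 kcal/mol in electronic energy above the minimum at the reactant end of the path at M06-2X/def2-TZVP//B3LYP-D3(BJ)/def2-SVP in the gas phase. The remaining level yields a barrier of 23.7 kcal/mol in electronic energy above the minimum at the reactant end of the path at ωB97M-V/def2-TZVP//B3LYP-D3(BJ)/def2-SVP in the gas phase.

B: Now the reaction energies, in the same order of levels. Where does the ring lie against the open chain?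

A: The calculation gives a reaction energy in electronic energy between the minima at the two ends of the path at B3LYP-D3(BJ)/def2-SVP in the gas phase that comes to 1.8 kcal/mol. With the dispersion term left off there is a reaction energy in electronic energy between the minima at the two ends of the path at B3LYP/def2-SVP//B3LYP-D3(BJ)/def2-SVP in the gas phase that comes to 2.4 kcal/mol. Next comes a reaction energy in electronic energy between the minima at the two ends of the path at M06-2X/def2-TZVP//B3LYP-D3(BJ)/def2-SVP in the gas phase that comes to -4.1 kcal/mol. Then there is a reaction energy in electronic energy between the minima at the two ends of the path at ωB97M-V/def2-TZVP//B3LYP-D3(BJ)/def2-SVP in the gas phase that comes to -6.6 kcal/mol.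

B: Back to the barrier, then, and to its shifts against the geometry's own level. What does the dispersion term do?

A: According to the calculation, at B3LYP-D3(BJ)/def2-SVP, in electronic energy, the D3(BJ) dispersion term moves the barrier, counted from the minimum at the reactant end of the path, by 0.6 kcal/mol, which counts as about the same.

B: And the two single-point levels?

A: Going from B3LYP-D3(BJ)/def2-SVP to M06-2X/def2-TZVP//B3LYP-D3(BJ)/def2-SVP, in electronic energy in the gas phase, raises the barrier, counted from the minimum at the reactant end of the path, by 1.9 kcal/mol. For the other one the calculation finds that going from B3LYP-D3(BJ)/def2-SVP to ωB97M-V/def2-TZVP//B3LYP-D3(BJ)/def2-SVP, in electronic energy in the gas phase, moves the barrier, counted from the minimum at the reactant end of the path, by 0.2 kcal/mol, which counts as about the same.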